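Question: in the step drawn here, which groups sit at the reacting atoms, which bonds are new on the product side, and which are gone?

The reaction as drawn is `CC[C:6](CC)([CH2:5]C(C)=O)[Se@@:3](C)=[O:7]>>CC[C:6](CC)=[CH:5]C(C)=O.C[Se:3][OH:7]`. As drawn, from left to right, this step is a selenoxide syn elimination.

C6 bears two ethyl groups and is bonded to both Se3 and C5. C5 is a methylene carbon: it bears H5, a second hydrogen and an acetyl group. Se3 bears a methyl group and O7, is joined to O7 by a drawn double bond, and is drawn as a stereocentre. The reactant is therefore a single molecule that holds a ketone and a selenoxide group, with the selenium on the carbon next to C5.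

The product side has two molecules. One is `CC[C:6](=[CH:5]C(C)=O)CC`, an unsaturated ketone in which C5 bears one hydrogen and the acetyl group. The other is `C[Se:3][OH:7]`, in which Se3 bears the methyl group and a single bond to O7, and O7 bears the former H5.

H5 passes from C5 to O7. H5-O7 forms. H5-C5 breaks. C6-Se3 breaks. C5-C6 rises to a double bond.

Only the level of the energy changes: the geometries are those of B3LYP-D3(BJ)/def2-SVP; reaction energies are differences between the separate, relaxed molecules of the two sides; the energies are electronic, in the gas phase. At M06-2X/def2-TZVP this step's reaction energy is -2.8 kcal/mol; at ωB97M-V/def2-TZVP it is -1.8 kcal/mol: a shift of +1.0 kcal/mol. In this class, with 99 steps counted, the median shift is +1.0 kcal/mol, with eight of ten between +0.6 kcal/mol and +1.4 kcal/mol; this step is among those counted and lies inside that span. With a further step of this class in hand, the estimate of the reaction energy at ωB97M-V/def2-TZVP is the value at M06-2X/def2-TZVP plus 1.0 kcal/mol, with a margin of 0.4 kcal/mol (how far the span above reaches from its median); what the margin covers is the shift's spread among the counted steps, not the error of either level. On this step -2.8 kcal/mol plus 1.0 kcal/mol gives -1.8 kcal/mol, which is the value computed at ωB97M-V/def2-TZVP to the tenth.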